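Question: for the step `COc1ccc(/C=C(\C#N)[S@+:9](c2cc(OC)c(OC)c(OC)c2)[O-:2])cc1[O-].[CH2:5]([Br:6])C=C>>C=C[CH2:5][O:2][S@+:9](/C(C#N)=C/c1ccc(OC)c([O-])c1)c1cc(OC)c(OC)c(OC)c1.[Br-:6]`, how large is the barrier, and how long are O2-C5 and C5-Br6 at the saddle point?

The forecaster reasoned that the negative ring oxygen would not be the nucleophile and that its remote charge would act mainly through electrostatics. The forecaster thought that a meta link to the vinyl group would keep that charge from pushing density into the sulfur group. The forecaster expected this step to create separated charge, a positive sulfur and a departing bromide, and that should make the climb hard. The forecaster thought that ion-dipole attraction between the anionic substrate and the allyl bromide would help. The forecaster judged that the cyano-substituted vinyl group and the aryl group would draw density from sulfur and make O2 a weak nucleophile. The departing bromide should also feel some repulsion from the negative ring oxygen. The allyl pi system should give the transition state some modest help. The forecaster concluded that the barrier would come from the balance of these effects.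

The forecaster expected a late transition state because the products would be high in energy. It reasoned that the bromide would need to be largely ionized before the charge was stabilized, so C5-Br6 should be clearly stretched. It expected O2-C5 to be fairly advanced.

In kind, the step is a displacement of halide from an alkyl halide by an anion.

OrbMol v2 (a neural network potential) provided the structures and energies.

For the numbers below, counting starts at the isolated molecules, in gas-phase electronic energy, if nothing else is said.

The calculation returns a barrier that comes to 21.5 kcal/mol. The barrier is that of one starting conformer.

The blind guess of 18.0 kcal/mol for the barrier turned out 3.5 kcal/mol too low.

For the bonding and the distribution of charge, GFN2-xTB yielded both the charges and the Wiberg bond orders.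

The substrate has given up charge at the saddle point, and the allyl bromide has taken up charge at the transition state.

The bonds around O2 and C5 carry an O2-C5 bond order of 0.42 at the saddle, a C5-Br6 bond order of 0.34 and an S9-O2 bond order of 1.48.

The carbon-bromine bond is the next question. The reactant side has C5-Br6 at 1.97 Å at the path's start, and the saddle point has C5-Br6 measuring 2.69 Å at the saddle point.

The guess of 2.50 Å for C5-Br6 turned out 0.19 Å too short.

The oxygen-carbon bond remains. The product side has O2-C5 at 1.46 Å at the end of the path, and the saddle point has an O2-C5 length of 1.85 Å in the transition structure.

The guess of 1.95 Å for O2-C5 lay 0.10 Å too long. The potential was built to copy ωB97M-V in def2-TZVPD.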